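How high is the barrier in this molecule's ring? We turn to the drawing and read the motion off it.

`O=C1/C(CC(N1)=O)=C/c1ccc(cc1)OCc1n[c:8](sc1)[CH:3]1[CH2:6][CH2:4][N:2]([CH2:1][CH2:5]1)[CH2:7]C(O)(C)C`

We trace the moving part around the ring: N2 bonds to C1, C1 to C5, C5 to C3, C3 to C6, C6 to C4, and C4 back to N2. What happens here is a piperidine ring leaving its chair. We mark the branches on the board. C3 carries C8, a carbon of a thiazole ring, and N2 carries C7, a methylene bonded to a tertiary alcohol carbon. Energies and structures are those of a neural network potential, OrbMol v2. The chair is the one in which C8 on C3 is axial and C7 on N2 is equatorial. The path starts from this chair, which need not be the lower one. From the thiazole, a methylene ether runs out to a benzene ring, and that benzene ring leads on to an imide ring. Before any figures go on the board, we set down a forecast made from the drawing and the motion alone.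

The forecaster began from the ordinary saturated ring, which leaves its chair over a half-chair-like crossing and lands in a twist-boat some way above a clean chair. It judged that the easily inverting N2, with fewer hydrogens to eclipse, trimmed the torsional cost a little. It then noted that the starting chair was not the best chair, for the thiazole on C3 sat axial against axial hydrogens across the ring, though a flat ring could turn edge-on and soften that penalty. In the twist-boat, it reasoned, C8 could reach a roomier pseudo-equatorial-like position, so most of that strain went at the end and the end point came down. The crossing kept part of the crowding, so it concluded that the barrier fell by less than the end point. It treated C7 as neutral, staying roughly equatorial with its alcohol holding a hydrogen bond to the nitrogen lone pair, and it set the distant benzylidene imide tail aside as a spectator.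

Now we write the calculation beside the forecast. The potential aims to copy ωB97M-V/def2-TZVPD. The two minima are a chair and a twist-boat. The zero is the starting form, in gas-phase electronic energy. The ring makes a climb of 11.0 kcal/mol to the saddle point. The barrier is that of one initial conformer. On the barrier the forecaster offered 9.5 kcal/mol, which is 1.5 kcal/mol too low. The second minimum sits 6.9 kcal/mol above the first. On the end minus the start the forecaster named 4.2 kcal/mol, which is 2.7 kcal/mol too low. The twist-boat holds the ring behind a return barrier of 4.1 kcal/mol. We then follow the ring atoms along the path. The total pucker of the ring moves from 0.57 Å through 0.59 Å at the top to 0.73 Å. The angle sum at N2 moves from about 335° through 352° at the top to about 345°. The step stops short of the inverted chair, which was left out.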